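`C[NH:2][CH:7](C)[NH2:8].[H]/[N:6]=[N:1]\N`

I start with the ring. At the saddle point the reacting atoms close a ring of six: N2, H2, N6, N1, N8, C7. I trace it on the labelled reaction `C[NH:2][CH:7](C)[NH2:8].[H]/[N:6]=[N:1]\N>>C/[N:2]=[CH:7]/C.N[N:1]([NH2:6])[NH2:8]`.

The two molecules are `C[NH:2][CH:7](C)[NH2:8]` and `[H]/[N:6]=[N:1]\N`. I go round the ring bond by bond. N2-H2 breaks. N6-H2 forms. That hands the hydrogen across. C7-N8 breaks. N1-N8 forms. That hands the amino group across. Two bonds break, two bonds form. C7-N2 rises to a double bond. N1-N6 drops to a single bond. What is left is `C/C=N/C` and `NN(N)N`. The bookkeeping closes.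

The saddle point and the minima on both sides were optimised at B3LYP-D3(BJ)/def2-SVP. Every other level here is a single point on those geometries. I fix the convention now: energies are given in electronic energy at B3LYP-D3(BJ)/def2-SVP in the gas phase, unless something else is named, and a barrier is counted from the separated molecules.

How high is the barrier at each level? How far does the number differ when only the level changes? I leave both open and take the levels in turn.

For the climb to the six-membered saddle point, on the geometries optimised at B3LYP-D3(BJ)/def2-SVP, the saddle point's and those of the minima on both sides, the barrier in electronic energy above the separated molecules in the gas phase comes to 55.5 kcal/mol at B3LYP-D3(BJ)/def2-SVP, 60.9 kcal/mol at M06-2X/def2-TZVP and 61.9 kcal/mol at ωB97M-V/def2-TZVP.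

Now the two sides of the step. What does the exchange cost from end to end? The geometry's own level yields a reaction energy in electronic energy between the separate, relaxed molecules of the two sides at B3LYP-D3(BJ)/def2-SVP in the gas phase that comes to 23.7 kcal/mol. Next I note a reaction energy in electronic energy between the separate, relaxed molecules of the two sides at M06-2X/def2-TZVP//B3LYP-D3(BJ)/def2-SVP in the gas phase that comes to 23.3 kcal/mol. The third entry is a reaction energy in electronic energy between the separate, relaxed molecules of the two sides at ωB97M-V/def2-TZVP//B3LYP-D3(BJ)/def2-SVP in the gas phase that comes to 23.5 kcal/mol.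

Back to the barrier, now as shifts against the geometry's own level, same order of levels. Set against B3LYP-D3(BJ)/def2-SVP, M06-2X/def2-TZVP//B3LYP-D3(BJ)/def2-SVP raises the barrier, counted from the separated molecules, by 5.4 kcal/mol, both in electronic energy in the gas phase. Set against B3LYP-D3(BJ)/def2-SVP, ωB97M-V/def2-TZVP//B3LYP-D3(BJ)/def2-SVP raises the barrier, counted from the separated molecules, by 6.4 kcal/mol, both in electronic energy in the gas phase.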